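In `C[S@@:9](=[O:7])[CH2:8]/[CH:1]=[CH:4]/c1ccccc1F>>C[S:9][O:7][C@@H:4](c1ccccc1F)[CH:1]=[CH2:8]`, how do the new bond C4-O7 and the lost bond C8-S9 come about, and what are the molecules on each side?

The step drawn here, read from left to right, is a [2,3]-sigmatropic rearrangement of an allylic sulfoxide or selenoxide (the Mislow-Evans type).

Start with those two bonds: C4-O7 forms, and C8-S9 breaks. On the left stands a sulfoxide. Its sulfur, S9, carries a methyl group, the doubly bound oxygen O7 and the methylene carbon C8, and S9 is a stereocentre as drawn. C8 is joined to C1, and C1 and C4 share a trans double bond. C4 bears a hydrogen and a phenyl ring with fluorine on the ring carbon next to the point of attachment. On the right stands a sulfenate ester, in which O7 links S9, with its methyl group, to C4. S9-O7 drops to a single bond, and S9 is no stereocentre in the drawing of the product. C4-C1 drops to a single bond, and C1-C8 rises to a double bond. C8 is now the methylene end of a vinyl group on C4. C4 is a stereocentre on this side, with a hydrogen, the fluorinated phenyl ring, O7 and C1 around it. At the transition state the reacting atoms C4, C1, C8, S9 and O7 form a ring of five atoms.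

Reaction energies are differences between the reactant and the product, each at its lowest located minimum; both levels are run on one set of geometries, from B3LYP-D3(BJ)/def2-SVP; electronic energies in the gas phase are used throughout.

From B3LYP-D3(BJ)/def2-SVP to ωB97M-V/def2-TZVP this step's reaction energy goes from -5.2 kcal/mol to 2.9 kcal/mol: the reaction energy shifts by +8.1 kcal/mol; the two levels give the reaction energy opposite signs.

In this class, with 191 steps counted, the shift has its median at +8.4 kcal/mol; +2.1 kcal/mol to +10.9 kcal/mol holds eight of ten; this step, one of those counted, lies inside that span.

As to a further step of the class, add 8.4 kcal/mol to its reaction energy at B3LYP-D3(BJ)/def2-SVP to estimate the one at ωB97M-V/def2-TZVP; 6.3 kcal/mol is the margin (how far that span reaches from its median); the margin is on the shift between the two levels alone, not on how accurate either level is; in this class the margin exceeds half of the median shift (6.3 kcal/mol against 8.4 kcal/mol): eight of ten counted steps shift the same way, by anything from +2.1 kcal/mol to +10.9 kcal/mol, so the rule gives the direction rather than the size.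

This step by the rule: -5.2 kcal/mol plus 8.4 kcal/mol comes to 3.2 kcal/mol, where ωB97M-V/def2-TZVP gives 2.9 kcal/mol, 0.3 kcal/mol away, inside the margin; without the median shift the two values lie 8.1 kcal/mol apart.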